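`CO[C@@H]1[C@@H](C#N)[C@@H:3]2[CH:8]=[CH:6][C@H:7]1[N:2]=[N:9]2`

Let us start with what the drawing gives us. C7 and C3 are the two bridgeheads, and three bridges span them. One bridge is the pair N2 and N9, joined by a double bond. One is C6 and C8, also joined by a double bond. The third is a pair of saturated carbons: the carbon with the methoxy group stands next to C7, and the carbon with the cyano group stands next to C3. Neither bridgehead bears either group itself.

Here is the step on the board: `CO[C@@H]1[C@@H](C#N)[C@@H:3]2[CH:8]=[CH:6][C@H:7]1[N:2]=[N:9]2>>CO[C@@H]1[C@@H](C#N)[CH:3]=[CH:8][CH:6]=[CH:7]1.[N:2]#[N:9]`.

As drawn, from left to right, this step is a retro-Diels-Alder loss of dinitrogen from the bridged adduct of an azine and an alkene or allene.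

Reading across the arrow, C7-N2 breaks and N9-C3 breaks. C7-C6 and C3-C8 rise to double bonds, N2-N9 rises to a triple bond, and C8-C6 drops to a single bond. The two nitrogens leave as one small molecule, and a ring with two double bonds stays behind.

How high is the saddle point between these two ends? From where do we count it? And how far does that number move when we change the level of theory or the medium?

We need one convention before any number: unless the sentence names something else, read every energy as electronic energy at ωB97M-V/def2-TZVP on geometries from B3LYP-D3(BJ)/def2-SVP in the gas phase and every barrier as measured from the reactant at its lowest located minimum. This step has a barrier that comes to 9.9 kcal/mol in electronic energy above the reactant at its lowest located minimum at ωB97M-V/def2-TZVP//B3LYP-D3(BJ)/def2-SVP in the gas phase.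

Now the starting point of the count. The path has a minimum at its reactant end, and that minimum is a starting point of its own. The same saddle point then carries a barrier that comes to 9.5 kcal/mol in electronic energy above the minimum at the reactant end of the path at ωB97M-V/def2-TZVP//B3LYP-D3(BJ)/def2-SVP in the gas phase.

Next comes the level of theory. Level after level on the same structures (the saddle point and the minima on both sides, from B3LYP-D3(BJ)/def2-SVP), the barrier in electronic energy above the reactant at its lowest located minimum in the gas phase reads 6.6 kcal/mol at B3LYP-D3(BJ)/def2-SVP, 5.2 kcal/mol at B3LYP-D3(BJ)/def2-TZVP, 10.2 kcal/mol at PBE0-D3(BJ)/def2-SVP, 11.6 kcal/mol at ωB97X-D/def2-SVP and 9.9 kcal/mol at ωB97M-V/def2-TZVP. How far does each move away from the geometry's own level shift the count? For one move, in electronic energy in the gas phase, the change from B3LYP-D3(BJ)/def2-SVP to B3LYP-D3(BJ)/def2-TZVP//B3LYP-D3(BJ)/def2-SVP lowers the barrier, counted from the reactant at its lowest located minimum, by 1.4 kcal/mol. For another, in electronic energy in the gas phase, the change from B3LYP-D3(BJ)/def2-SVP to PBE0-D3(BJ)/def2-SVP//B3LYP-D3(BJ)/def2-SVP raises the barrier, counted from the reactant at its lowest located minimum, by 3.6 kcal/mol. And for a third, in electronic energy in the gas phase, the change from B3LYP-D3(BJ)/def2-SVP to ωB97X-D/def2-SVP//B3LYP-D3(BJ)/def2-SVP raises the barrier, counted from the reactant at its lowest located minimum, by 5.0 kcal/mol.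

Last comes the medium, and we ask the same question of two solvents, each with two continuum models. We begin with one solvent, where at B3LYP-D3(BJ)/def2-SVP, in electronic energy, a conductor-like polarizable continuum model of acetonitrile in place of the gas phase raises the barrier, counted from the reactant at its lowest located minimum, by 1.7 kcal/mol. With its second model, at B3LYP-D3(BJ)/def2-SVP, in electronic energy, the SMD (solvation model based on density) continuum model of acetonitrile in place of the gas phase raises the barrier, counted from the reactant at its lowest located minimum, by 2.3 kcal/mol. We turn to the other solvent, where at B3LYP-D3(BJ)/def2-SVP, in electronic energy, a conductor-like polarizable continuum model of toluene in place of the gas phase moves the barrier, counted from the reactant at its lowest located minimum, by 1.0 kcal/mol: the two values count as about the same. With its second model, at B3LYP-D3(BJ)/def2-SVP, in electronic energy, the SMD (solvation model based on density) continuum model of toluene in place of the gas phase raises the barrier, counted from the reactant at its lowest located minimum, by 1.1 kcal/mol.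

Where does the step lead? The path ends with a -37.5 kcal/mol reaction energy in electronic energy between the minima at the two ends of the path at B3LYP-D3(BJ)/def2-SVP in the gas phase. It also ends with a -40.2 kcal/mol reaction energy in electronic energy between the minima at the two ends of the path at ωB97M-V/def2-TZVP//B3LYP-D3(BJ)/def2-SVP in the gas phase.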